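Find the bonds that have to be made and broken in `C[C:9](C)=[CH:1][N:6]=[C:4]=O>>C[C:9]1(C)[N:6]2[C:4](=O)[CH:1]21`. The steps classed with this one are steps that start from one molecule, taken from a public data set and computed anew; they share one pattern of bonds with it: a carbon-carbon bond forms, a carbon-nitrogen bond forms, a carbon-carbon double bond becomes a single bond and a carbon-nitrogen double bond becomes a single bond. For the class it counts which bonds change and which of them share an atom, nothing else in the molecule; no member has more than 9 non-hydrogen atoms.

Read the drawing with me and name the bonds by their labels. Two bonds have to be made: C1-C4 and C9-N6. Does any bond break outright? None does, and no atom leaves the molecule.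

What do you have at the start? An isocyanate, an open chain of seven non-hydrogen atoms. C9 carries two methyl groups and a double bond to C1. C1 carries one hydrogen and a single bond to N6. N6 has a double bond to C4, and C4 has a second double bond, to oxygen.

Which atoms pair up? C1 bonds to C4, across the nitrogen, and C9 bonds to N6. C9-C1 drops to a single bond, and N6-C4 drops to a single bond.

What is new in the product? Two three-membered rings share the edge C1-N6, one closed through C9 and the other through C4. N6 now bears three single bonds, all in rings, and C1 bears its hydrogen and three ring bonds. C4 is now a ring carbonyl carbon.

In this class one molecule passes through the saddle point; level, geometries and harmonic frequencies: B3LYP-D3(BJ)/def2-SVP, gas phase; both barriers count from the minimum at the reactant end of the path. The energy that vibrations keep at absolute zero, the zero-point energy, differs between starting point and saddle point: that difference is added to the electronic barrier. A correction of -1.6 kcal/mol leads from this step's barrier of 72.6 kcal/mol in electronic energy to 71.0 kcal/mol with zero-point energy. -1.9 kcal/mol is the median correction over 77 of the class's steps, and -2.8 kcal/mol to -0.5 kcal/mol holds four in five of them; the step told here lies inside that range. To estimate a further step of this class, take 1.9 kcal/mol off its electronic barrier and expect to be within 1.4 kcal/mol, as for at least four in five counted steps. Here: 70.7 kcal/mol with the median correction, 71.0 kcal/mol by the calculation: 0.3 kcal/mol apart, inside the margin.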